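Let us begin with what the forecaster could see, and what stayed hidden. On the board it had the two drawn molecules, the ring they close to, the list of bonds that change, and the kind of answer wanted. It had no energy, no distance and no bond order. We start where it started, with the structures.

To fix the names, partner A is `[O-:4][N+:6]#[C:9]Br`, which bears O4, N6 and C9, and partner B is `[CH2:8]=[C:2](COC)C(=O)OC`, which bears C2 and C8. In partner A the bromine sits on C9, C9 is drawn with a triple bond to N6, and N6 carries O4, with a formal plus on nitrogen and a formal minus on oxygen. In partner B the double bond joins C8 and C2. C8 is a plain methylene end. C2 bears the methyl ester group and the methoxymethyl group. The product is `COC[C@:2]1(C(=O)OC)[CH2:8][C:9](Br)=[N:6][O:4]1`, a ring of five atoms as drawn. Two bonds form, C9-C8 and O4-C2. As drawn, C9-N6 drops to a double bond and C8-C2 drops to a single bond.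

Now the forecaster's line of thought. The forecaster reasoned that both new bonds would be made in one transition state, though to unequal extents. It reasoned that C8 should be the exposed end of the alkene, while C2 with its two substituents should be the harder carbon to reach, and it mistook C8 for the nucleophilic end, though the conjugated ester makes C8 the electrophilic one. The forecaster pictured C9 as the electrophilic end of the dipole, and it thought the bromine would sharpen that character by pulling electron density away. The forecaster concluded that C9-C8 should be the tighter contact at the saddle point and that O4-C2 should stay the longer one. For the height of the climb, the forecaster argued that additions of this kind to an alkene with a conjugated ester should be easy ones, and it thought the two groups on C2 and the bromine would add something to the cost. The forecaster also pictured a ring still open and an alkene hardly bent, so the saddle point was expected to lie near the reactant side.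

We turn to the optimised structure. The reacting atoms form a ring of five atoms at the saddle point, with the ester carbonyl group s-cis to the reacting C8-C2 double bond, and the path runs in one stage. The vibrational analysis shows a single imaginary frequency of 342i cm-1. We take the carbon-carbon contact to start with, and the geometry has C9-C8 measuring 2.25 Å at the transition state. On that distance, the forecast of 2.20 Å for C9-C8 is 0.05 Å shorter than the calculated value and counts as a hit. Across the ring we find O4-C2 measuring 2.48 Å. The forecast of 2.50 Å for O4-C2 is 0.02 Å longer than the calculated value and counts as a hit. For scale, the closed ring has C9-C8 measuring 1.50 Å at the product end of the path and O4-C2 measuring 1.47 Å.

How far have the bonds themselves come? One convention is needed here: charges are IAO charges and bond orders are Wiberg bond orders in the IAO basis, at B3LYP-D3(BJ)/def2-SVP. With that settled, C9-C8 stands at 25% of its change in bond order at the transition state, and O4-C2 stands at 16% of its change in bond order. In the average, on average the two forming bonds stand at 21% of their change in bond order. The bonds of the old framework can be read beside these, with a bond order of 2.09 for C9-N6 and a bond order of 1.64 for C8-C2. As to where the saddle point lies along the path, the blind forecast that the transition state would be early holds: this is an early transition state.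

What remains is the energy, and we need a second convention for it: energies are given in electronic energy at ωB97M-V/def2-TZVP//B3LYP-D3(BJ)/def2-SVP in the gas phase, unless something else is named, and a barrier is counted from the complex of the two partners. What does bending each partner into its saddle-point shape cost? Here the electronic distortion energy of partner A at B3LYP-D3(BJ)/def2-SVP in the gas phase, 11.6 kcal/mol, is larger than that of partner B, 5.0 kcal/mol. Set against these stands an electronic interaction energy of -13.1 kcal/mol between the two distorted partners at the transition state at B3LYP-D3(BJ)/def2-SVP in the gas phase. For the whole step from one end to the other, the calculation yields a reaction energy in electronic energy between the minima at the two ends of the path at ωB97M-V/def2-TZVP//B3LYP-D3(BJ)/def2-SVP in the gas phase that comes to -51.1 kcal/mol. Counted from the free molecules, we have a 3.4 kcal/mol barrier in electronic energy above the separated molecules at B3LYP-D3(BJ)/def2-SVP in the gas phase. The climb that we actually asked about comes out as a 13.0 kcal/mol barrier in electronic energy above the complex of the two partners at ωB97M-V/def2-TZVP//B3LYP-D3(BJ)/def2-SVP in the gas phase. Against this number, the blind forecast of 12.5 kcal/mol for the barrier in electronic energy above the complex of the two partners at ωB97M-V/def2-TZVP//B3LYP-D3(BJ)/def2-SVP in the gas phase lies 0.5 kcal/mol under the calculated value and counts as a hit.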